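`N[C:1](=O)[N+:2](=[CH2:7])/[C:4]([O-:5])=[CH:3]/N`

Notes to self on a carbamoyl shift. One bond has to be made, C3-C1, and one has to go, C1-N2. Everything else is bookkeeping around those two.

The reactant is `N[C:1](=O)[N+:2](=[CH2:7])/[C:4]([O-:5])=[CH:3]/N` and the product is `N[C:1](=O)[CH:3](N)[C:4](=[O:5])[N:2]=[CH2:7]`. Reading the reactant as drawn: N2 carries the formal positive charge and has three partners, namely the methylene carbon C7 through a double bond, the carbamoyl carbon C1, and C4. C4 bears the negatively charged O5 and is double-bonded to C3, which holds an amino group and one hydrogen. In the product the charges are gone. C1, still with its own amino group and its own oxygen, now stands on C3. The C3-C4 bond drops to a single bond, and C4-O5 rises to a double bond, giving a carbonyl group. N2 keeps C4 and its double bond to C7, so what is left on that side is a neutral imine nitrogen with two partners. The carbamoyl group therefore moves from N2 to C3, across C4, which stays attached to both ends throughout.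

Questions to carry along the path. Does the carbamoyl carbon let go of N2 and take hold of C3 in one go, or is there a sequence? Where on the path does the top of the energy profile sit? How high is it? And where does the energy stand once the shift is practically done?

Two conventions, so I do not have to look them up again. For every bond order below, the bond orders are of Wiberg's kind, in the IAO basis. For energies, unless something else is named, an energy here is an electronic energy at B3LYP-D3(BJ)/def2-SVP in the gas phase, and a barrier is counted from the minimum at the reactant end of the path.

Start at the reactant end and look at C1: how far it is from C3, and how firmly N2 holds it. At the opening of the stretch, 1% into the stretch of the path in which the bonds change, the electronic energy at B3LYP-D3(BJ)/def2-SVP in the gas phase stands at 10.9 kcal/mol above the minimum at the reactant end of the path; C3-C1 is 2.59 Å long (bond order 0.02), C1-N2 is 1.49 Å long (0.86).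

C1 has an old partner and a new one. Next thing to settle is the sequence of the two changes. The calculation finds that along the path C1-N2 changes before C3-C1. To put places on that: C1-N2 is half changed at 33% of the stretch of the path in which the bonds change, and C3-C1 is half changed at 63% of that stretch.

Now the top. As for its position, the transition state lies at 35% of that stretch. Look again at the two distances around C1 there: 35% into the stretch of the path in which the bonds change, the electronic energy at B3LYP-D3(BJ)/def2-SVP in the gas phase stands at 26.0 kcal/mol above the minimum at the reactant end of the path; C3-C1 is 2.36 Å long (bond order 0.19), C1-N2 is 1.89 Å long (0.41). Written as a barrier, the step has a 26.0 kcal/mol barrier in electronic energy above the minimum at the reactant end of the path at B3LYP-D3(BJ)/def2-SVP in the gas phase. A single-point energy on the same geometries gives a 24.8 kcal/mol barrier in electronic energy above the minimum at the reactant end of the path at ωB97M-V/def2-TZVP//B3LYP-D3(BJ)/def2-SVP in the gas phase.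

Last stop is the product end. What to check there is whether C1 has settled on C3, what remains between C1 and N2, and on which side of the starting minimum the energy lies. Near the close, 99% into the stretch of the path in which the bonds change, the electronic energy at B3LYP-D3(BJ)/def2-SVP in the gas phase stands at 8.3 kcal/mol below the minimum at the reactant end of the path; C3-C1 is 1.68 Å long (bond order 0.81), C1-N2 is 2.57 Å long (0.01).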